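The bonds change in a ring of five atoms at the saddle point of the step drawn as `CC(C)/[CH:4]=[S+:9]/[O-:3].C[C:5]#[C:7]c1ncco1>>CC(C)[C@@H:4]1[S:9][O:3][C:7](c2ncco2)=[C:5]1C`. Its members are C4, S9, O3, C7 and C5.

What do the structures ask of these atoms? On the left, C4 carries an isopropyl group and a hydrogen and is doubly bonded to S9. S9 bears a formal positive charge and O3 a formal negative one. In the other partner, C5 carries a methyl group, and C7 carries a five-membered ring holding one nitrogen and one oxygen. C4-C5 forms and O3-C7 forms. C4-S9 drops to a single bond, and the triple bond C5-C7 becomes a double bond. The product as drawn holds a new ring of five atoms, with C5 and C7 doubly bonded.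

The step drawn here, read from left to right, is a 1,3-dipolar cycloaddition of a sulfine (a thiocarbonyl oxide) to an alkyne.

Where do the geometries come from? The saddle point and the minima on both sides were optimised at B3LYP-D3(BJ)/def2-SVP, and every other level here is a single point on those geometries. The level is B3LYP-D3(BJ)/def2-SVP in the gas phase and the energies are given in electronic energy, unless something else is named; a barrier is counted from the complex of the two partners.

What does going to another level do to the barrier? Four other levels answer this, one at a time, and two of them use the smaller name change of the same family. First, in electronic energy in the gas phase, the change from B3LYP-D3(BJ)/def2-SVP to B3LYP/6-31G(d)//B3LYP-D3(BJ)/def2-SVP moves the barrier, counted from the complex of the two partners, by 0.6 kcal/mol, which counts as about the same. Next, in electronic energy in the gas phase, the change from B3LYP-D3(BJ)/def2-SVP to B3LYP-D3(BJ)/6-31G(d)//B3LYP-D3(BJ)/def2-SVP moves the barrier, counted from the complex of the two partners, by 0.6 kcal/mol, which counts as about the same. The two remaining levels carry other functionals in their names. For the first of these, in electronic energy in the gas phase, the change from B3LYP-D3(BJ)/def2-SVP to M06-2X/6-31G(d)//B3LYP-D3(BJ)/def2-SVP raises the barrier, counted from the complex of the two partners, by 3.0 kcal/mol. For the second, in electronic energy in the gas phase, the change from B3LYP-D3(BJ)/def2-SVP to PBE0-D3(BJ)/def2-TZVP//B3LYP-D3(BJ)/def2-SVP raises the barrier, counted from the complex of the two partners, by 3.3 kcal/mol.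

How high, then, is the barrier at each level? On the geometries optimised at B3LYP-D3(BJ)/def2-SVP, the saddle point's and those of the minima on both sides, the barrier in electronic energy above the complex of the two partners in the gas phase comes to 20.6 kcal/mol at B3LYP-D3(BJ)/def2-SVP, 21.2 kcal/mol at B3LYP/6-31G(d), 20.0 kcal/mol at B3LYP-D3(BJ)/6-31G(d), 23.6 kcal/mol at M06-2X/6-31G(d) and 23.9 kcal/mol at PBE0-D3(BJ)/def2-TZVP.

What separates the two ends of the path? The levels come in the same order as before. The series opens with a reaction energy in electronic energy between the minima at the two ends of the path at B3LYP-D3(BJ)/def2-SVP in the gas phase that comes to -56.7 kcal/mol. Next comes a reaction energy in electronic energy between the minima at the two ends of the path at B3LYP/6-31G(d)//B3LYP-D3(BJ)/def2-SVP in the gas phase that comes to -53.5 kcal/mol. Then comes a reaction energy in electronic energy between the minima at the two ends of the path at B3LYP-D3(BJ)/6-31G(d)//B3LYP-D3(BJ)/def2-SVP in the gas phase that comes to -55.4 kcal/mol. After that stands a reaction energy in electronic energy between the minima at the two ends of the path at M06-2X/6-31G(d)//B3LYP-D3(BJ)/def2-SVP in the gas phase that comes to -62.3 kcal/mol. The series closes with a reaction energy in electronic energy between the minima at the two ends of the path at PBE0-D3(BJ)/def2-TZVP//B3LYP-D3(BJ)/def2-SVP in the gas phase that comes to -49.4 kcal/mol.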